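Notes to self on this ring closure, starting from the drawing. The first molecule is `CC/[CH:1]=[N+:3](/C)[CH2-:8]`. C1 carries an ethyl group and one hydrogen, N3 carries a methyl group and the formal plus charge, and C8 is a methylene end with the formal minus charge. As drawn, C1 and N3 share a double bond, and N3 is also bonded to C8. The second molecule is `C/[CH:2]=[CH:9]/C`. C2 and C9 share a double bond, each carries one methyl group and one hydrogen, and the two methyl groups stand trans across that bond.

Of the four carbons that will react, C8 is the one with no carbon group on it. The second molecule looks the same from either end, so swapping C2 and C9 gives nothing new, and there is no choice of which carbon goes to which end.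

The whole change as drawn is `CC/[CH:1]=[N+:3](/C)[CH2-:8].C/[CH:2]=[CH:9]/C>>CC[C@H:1]1[N:3](C)[CH2:8][C@@H:9](C)[C@@H:2]1C`. Two bonds form, C1-C2 and C8-C9. C1-N3 and C2-C9 each drop to a single bond. C1, C2, C9, C8 and N3 then make up a five-membered ring, a pyrrolidine with the methyl group still on nitrogen, and C1, C2 and C9 are now stereocentres.

Both paths make the same bonds. They part only in those stereocentres: path 1 ends at `CC[C@@H]1[C@@H](C)[C@H](C)CN1C` and path 2 ends at `CC[C@@H]1[C@H](C)[C@@H](C)CN1C`.

From the structures one would expect the difference between the paths to sit at C1 and C2. The forecaster reasoned that path 1 would put the ethyl group on C1 and the methyl group on C2 on opposite faces of the ring, and that path 2 would put them on the same face. It thought that the two groups would already feel one another at the transition state of path 2, across the forming C1-C2 bond. That contact should cost energy, and it should also weaken the overlap at both forming bonds. The forecaster judged that the C8 end and the methyl group on N3 would play no part in the difference. The forecaster expected that path 1 would have the lower barrier. It also guessed a definite size for the gap between the two barriers.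

Energies are given in electronic energy at ωB97M-V/def2-TZVP//B3LYP-D3(BJ)/def2-SVP in the gas phase and a barrier is counted from the separated molecules, unless something else is named. On the order of the two barriers: the blind forecast that path 1 would have the lower barrier holds: the barrier in electronic energy above the separated molecules at ωB97M-V/def2-TZVP//B3LYP-D3(BJ)/def2-SVP in the gas phase on path 2, 6.7 kcal/mol, is higher than that on path 1, 5.0 kcal/mol. The blind forecast of 2.0 kcal/mol for the gap by which path 1 would lie below the other, both barriers taken in electronic energy above the separated molecules at ωB97M-V/def2-TZVP//B3LYP-D3(BJ)/def2-SVP in the gas phase, came out 0.3 kcal/mol too large, which counts as a hit.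

Now the verdict from the calculation itself. Path 1 is favoured over path 2, of the paths computed, and the barrier in electronic energy above the separated molecules at ωB97M-V/def2-TZVP//B3LYP-D3(BJ)/def2-SVP in the gas phase of path 1 lies 1.7 kcal/mol below that of path 2.

Next, what the two saddle points look like. Charges are IAO charges and bond orders are Wiberg bond orders in the IAO basis, at B3LYP-D3(BJ)/def2-SVP. At each saddle point the reacting atoms form a ring of five atoms. How far along the way to the products do they sit? The transition state is early in both paths.

Does one new bond run ahead of the other? C8-C9 and C1-C2 are about equally far along at the transition state of path 1, and C8-C9 and C1-C2 are about equally far along at the transition state of path 2.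

Where do the two saddle points part, then? The two paths are about the same in the mean share of their change in bond order that the two forming bonds have made, the charge on C1, the charge on C2, the charge on C9 and the synchronicity, all at the transition state. The methylene end is worth a separate look, and there the calculation has C8 with a charge of -0.31 e at the transition state of path 1 and C8 with a charge of -0.29 e at the transition state of path 2.

What about the two pyrrolidines themselves, at the end of each path? The reaction energy in electronic energy between the separate, relaxed molecules of the two sides at ωB97M-V/def2-TZVP//B3LYP-D3(BJ)/def2-SVP in the gas phase on path 1, -70.2 kcal/mol, is lower than that on path 2, -68.4 kcal/mol.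

Last, the pair of barriers once more: the barrier in electronic energy above the separated molecules at B3LYP-D3(BJ)/def2-SVP in the gas phase on path 1, 1.3 kcal/mol, is lower than that on path 2, 2.7 kcal/mol.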